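Start with the groups on the reacting atoms, and read them off this drawing: `COc1cccc(/[N:7]=[C:9](\C)[O:6][C:3](C)=O)c1>>COc1cccc([N:7]([C:9](C)=[O:6])[C:3](C)=O)c1`. As drawn, from left to right, this step is a Mumm rearrangement.

What do you see on the left? N7 carries a phenyl ring, and that ring bears a methoxy group meta to N7. N7 is double-bonded to C9. What else does C9 hold? It holds a methyl group and O6. O6 links C9 to C3, and C3 is the carbonyl carbon of an acetyl group, with a methyl group and a carbonyl oxygen of its own. You are looking at an isoimide, neutral as drawn, with no hydrogen on N7.

Now look at where the acetyl group sits. O6 and N7 are both joined to C9, so you have two neighbours of C9 as possible homes for C3. C3 starts on O6 and ends on N7. The right-hand side holds the same atoms as the left, so the two structures are isomers.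

Which bonds change? N7-C3 forms. O6-C3 breaks. C9-O6 rises to a double bond, and C9-N7 drops to a single bond. No hydrogen moves, and you can leave the phenyl ring and the methoxy group out of the bookkeeping, as both stand unchanged in the drawing.

What is new on the right? You now have an imide: N7 bears the phenyl ring and two acetyl groups, one through C3 and one through C9, and O6 is the carbonyl oxygen of C9.

Counted from the reactant at its lowest located minimum: electronic energies, gas phase, geometries from B3LYP-D3(BJ)/def2-SVP throughout. From B3LYP/def2-SVP to B3LYP-D3(BJ)/def2-SVP this step's barrier goes from 18.5 kcal/mol to 17.7 kcal/mol: by -0.8 kcal/mol. The class's own record, 52 steps computed alike: a median move of -0.9 kcal/mol, eight of ten from -1.8 kcal/mol to +0.3 kcal/mol: this step lies inside that span. A next step of this class computed alike: its barrier at B3LYP/def2-SVP plus the class's median, give or take 1.2 kcal/mol, is what to expect at B3LYP-D3(BJ)/def2-SVP: it held in eight of ten or more of these steps. For this step too the sum came within the allowance: 17.6 kcal/mol, 0.1 kcal/mol from its barrier at B3LYP-D3(BJ)/def2-SVP; with nothing added the two barriers lie 0.8 kcal/mol apart; this step is one of the 52 steps counted.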